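`CS(=O)(=O)[C:2]([CH:8]=[CH2:5])=[CH2:7].O=C/[CH:1]=[CH:3]/Cl`

Two bonds have to be made: C5-C3 forms between a methylene end of the diene and the chlorine-bearing carbon of the alkene, and C7-C1 forms between the other methylene end and the carbon that bears the formyl group. As drawn, nothing is broken outright. In the same step C5-C8 drops to a single bond, C2-C7 drops to a single bond, C3-C1 drops to a single bond, and C8-C2 rises to a double bond.

The diene is `CS(=O)(=O)[C:2]([CH:8]=[CH2:5])=[CH2:7]`, an open chain of four carbons in the sequence C7, C2, C8, C5. Its two ends, C7 and C5, are methylene carbons. The inner carbon C2 bears a methylsulfonyl group, attached through sulfur, and the inner carbon C8 bears one hydrogen. The alkene is `O=C/[CH:1]=[CH:3]/Cl`. Each of its two carbons bears one hydrogen; C1 also bears the formyl group and C3 the chlorine, and these two groups stand trans across the drawn double bond. At the transition state the reacting atoms form a ring of six atoms, the path is endo, and the diene is s-cis.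

The product is `CS(=O)(=O)[C:2]1=[CH:8][CH2:5][C@H:3](Cl)[C@@H:1](C=O)[CH2:7]1`, a cyclohexene whose ring runs C2, C8, C5, C3, C1, C7. The methylsulfonyl group remains on C2, now an alkene carbon of the ring, and C8 is the alkene carbon beside it. The chlorine stands on C3, next to the methylene carbon C5. The formyl group stands on C1, next to the methylene carbon C7, and C7 lies between C1 and C2 on the ring. C3 and C1 are neighbouring stereocentres in the product as drawn.

For this reaction's class there is a card, counted over 49 reactions that we computed ourselves; as drawn, each is a Diels-Alder reaction, and each has a path that joins its two ends; all of them are computed here along the path that puts the dienophile's carbonyl, cyano or nitro group endo (under the diene, towards its two inner carbons) and places the carbon that bears it 1,3 to the diene's substituted carbon on the new ring, and pair a 2-substituted open-chain diene with an (E)-1,2-disubstituted alkene. The level is ωB97M-V/def2-TZVP//B3LYP-D3(BJ)/def2-SVP in the gas phase, the energies are electronic, and a barrier counts from the separated molecules. From 15.5 kcal/mol to 25.4 kcal/mol run the middle eight tenths of the card's barriers; the median of all is 19.3 kcal/mol. How far such an estimate carries, the members show: left out in turn and given the median of the others, they are missed by 3.1 kcal/mol on the mean; for 37% of them the estimate lies within two kcal/mol. For this reaction the estimate, the median of the other members, is 19.3 kcal/mol. The barrier from the calculation itself is 15.4 kcal/mol. This barrier lies at the lower edge of the span in which eight of ten of the card's barriers lie. The estimate missed by 3.9 kcal/mol, too high; that is larger than the card's mean error of 3.1 kcal/mol. At the saddle point, for C5-C3 eight of ten of the card's reactions have 2.07 Å to 2.22 Å, the card estimates 2.15 Å, and the calculation gives 2.17 Å; for C7-C1 eight of ten of the card's reactions have 2.24 Å to 2.47 Å, the card estimates 2.32 Å, and the calculation gives 2.39 Å. As judged by how far its bonds have changed, the saddle point is early.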